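`[CH2:4]=[N+:1]=[N-:3].CCO[C:6](C)=[CH2:8]`

The alkene carbon C6 carries two groups, an ethoxy group bonded through its oxygen and a methyl group, and its neighbour C8 is a plain methylene end with two hydrogens. C8 stands two bonds from the ethoxy oxygen. The other molecule is short: C4 is also a methylene end, with two hydrogens, and it is bonded to N1, which is bonded to the terminal nitrogen N3. As drawn, N1 bears a formal plus charge and N3 a formal minus charge. The whole step as drawn is `[CH2:4]=[N+:1]=[N-:3].CCO[C:6](C)=[CH2:8]>>CCO[C@:6]1(C)[CH2:4][N:1]=[N:3][CH2:8]1`.

Now read across the arrow and follow the atoms. The three-atom chain C4, N1, N3 has a reacting atom at each end, and the alkene offers its two carbons. The product tells which end goes where: C4 is joined to C6, the carbon with the ethoxy and methyl groups, and N3 is joined to the methylene carbon C8. C4-C6 forms and N3-C8 forms in the same step. C4-N1 drops to a single bond, and C6-C8 drops to a single bond. The two nitrogens are drawn doubly bonded on both sides of the arrow, and the formal charges are gone in the product.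

The product has a five-membered ring, running C6, C4, N1, N3, C8 and back to C6. The ethoxy and methyl groups keep their bonds to C6 throughout, so C6 ends up with four neighbours: C4, C8, the methyl carbon and the ethoxy oxygen. At the saddle point, the reacting atoms form a ring of five atoms.

No structure was relaxed in a solvent: each number there rests on single points at the gas-phase geometries and is set against the gas phase; energies are electronic, at B3LYP-D3(BJ)/def2-SVP, the barrier counted from the complex of the two partners; 0.5 kcal/mol or less counts as about the same. The calculation gives this ring closure a barrier of 26.4 kcal/mol in the gas phase. In the conductor-like model acetonitrile lowers the barrier by 0.3 kcal/mol and toluene lowers it by 0.1 kcal/mol: both count as about the same as in the gas phase. In SMD acetonitrile lowers the barrier by 0.8 kcal/mol and toluene lowers it by 0.7 kcal/mol. For toluene SMD leaves the barrier 0.6 kcal/mol below the conductor-like model's, the larger of the two gaps between the models. By charge is meant the IAO charge. The labelled atoms are the methylene carbon C4, the nitrogens N1 and N3, and the alkene carbons C6 and C8; at them C4-C6 forms, N3-C8 forms, C4-N1 drops to a single bond and C6-C8 drops to a single bond. At the transition state the labelled atoms bear 0.35 e less charge, signs aside, than at the reactant end of the path. In every 100 steps computed alike whose labelled atoms bear over 0.10 e less charge, signs aside, at the transition state, acetonitrile in the conductor-like model lowers the barrier in 31, raises it in 31 and leaves it about the same in 38: this step belongs to the 38 with about the same barrier; in SMD acetonitrile lowers this step's barrier.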